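`CC(C)/[CH:4]=[S+:1]/[O-:8].C[C:3](c1ccco1)=[CH2:6]>>CC(C)[C@H:4]1[S:1][O:8][CH2:6][C@@:3]1(C)c1ccco1`

`CC(C)/[CH:4]=[S+:1]/[O-:8].CC[C:3](C)=[CH2:6]>>CC[C@:3]1(C)[C@H:4](C(C)C)[S:1][O:8][CH2:6]1`

Each of the two reactions drawn here, read from left to right, is a 1,3-dipolar cycloaddition of a sulfine (a thiocarbonyl oxide) to an alkene.

The sulfine is the same in the 2-furyl member and the ethyl member: carbon C4, carrying one hydrogen and an isopropyl group, is double-bonded to sulfur S1, and S1 carries oxygen O8. As drawn, S1 has the formal positive charge and O8 the negative one. The reacting part of the alkene is also shared: a methylene carbon, C6, is double-bonded to C3, and C3 carries a methyl group in both members. Two bonds form, C4-C3 and O8-C6. The oxygen end of the sulfine ties onto the methylene end of the alkene, and the carbon end ties onto the substituted alkene carbon. C4-S1 drops to a single bond, and C3-C6 drops to a single bond. The one group that is changed is the remaining group on C3. In the 2-furyl member it is a furan ring, joined through the carbon next to its ring oxygen; in the ethyl member it is an ethyl group. In both it sits directly on C3, an atom of the new C4-C3 bond. Each product is a saturated five-membered ring of S1, O8, C6, C3 and C4, with the isopropyl group on C4 and, on C3, the methyl group and the changed group.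

The numbers compared are electronic energies at B3LYP-D3(BJ)/def2-SVP; gaps of 1.0 kcal/mol or less are left uncalled; either member's barrier starts from the separated molecules; the energies in both media rest on the geometries optimised in the gas phase.

In the gas phase the calculation gives 8.7 kcal/mol for the 2-furyl member and 12.5 kcal/mol for the ethyl member: the two lie 3.8 kcal/mol apart, and the 2-furyl member has the lower barrier.

In a conductor-like polarizable continuum model of toluene one finds a barrier of 10.4 kcal/mol for the 2-furyl member and of 13.6 kcal/mol for the ethyl member; the gap is 3.2 kcal/mol, and the lower barrier is the 2-furyl member's.

Going from the gas phase to the conductor-like model of toluene, the barrier of the 2-furyl member moves by +1.7 kcal/mol, that of the ethyl member by +1.1 kcal/mol; taken as the ethyl member's barrier less the 2-furyl member's, the gap is +3.8 kcal/mol in the gas phase and +3.2 kcal/mol in the conductor-like model of toluene, a move of 0.6 kcal/mol.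

Over 436 counted pairs, made of 356 reactions of this class, the sizes of the moves have these medians: 1.2 kcal/mol for a barrier, 0.3 kcal/mol for a gap; for eight of ten gaps the move is 0.6 kcal/mol or less; 297 of the pairs have a gap that is called in the gas phase: in the conductor-like model of toluene the order is kept in 272 of these, turned round in none and too close to call in 25; this pair is one of those counted.

Should a further pair of this class come up, the estimate of the gap in the conductor-like model of toluene is the gap in the gas phase, to within 0.6 kcal/mol in eight cases of ten; a barrier by itself moves by 1.2 kcal/mol in the median, at least twice as far as a gap (0.3 kcal/mol); these numbers are on the change of medium alone, not on how true the continuum model is.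

Here the gap moves by 0.6 kcal/mol and so lies within the 0.6 kcal/mol that eight of ten keep; the order of the two holds, with the 2-furyl member the lower in the gas phase as in the conductor-like model of toluene.

How often such an estimate holds was counted on some computed cases of the class; for further cases it may hold less often.

The def2-SVP basis is too small for the bonds of oxidised sulfur. With the geometries unchanged, a better level, ωB97M-V/def2-TZVP, gives gas-phase barriers of 20.7 kcal/mol for the 2-furyl member and 24.1 kcal/mol for the ethyl member.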